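`O=[C:6]1[CH2:8][CH:7]=[C:2](F)[CH2:4][O:5]1`

A fluorine atom sits on C2, which carries the ring's carbon-carbon double bond to C7; a carbonyl oxygen outside the ring sits on C6, which is also bonded to the ring oxygen O5. The other ring carbons carry hydrogen alone: C7 has one, while C4 and C8 are methylene carbons. C4 stands between C2 and O5, and C8 stands between C7 and C6. The reactant `O=C1CC=C(F)CO1` is a six-membered ring of five carbons and one oxygen. With its atoms labelled it reads `O=[C:6]1[CH2:8][CH:7]=[C:2](F)[CH2:4][O:5]1`, and the whole reaction as drawn is `O=[C:6]1[CH2:8][CH:7]=[C:2](F)[CH2:4][O:5]1>>O=[C:6]=[O:5].F[C:2]([CH:7]=[CH2:8])=[CH2:4]`.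

Two ring bonds break, C8-C6 and C4-O5, and the ring falls into two fragments. C8-C7 rises to a double bond; C2-C4 rises to a double bond; O5-C6 rises to a double bond; C7-C2 drops to a single bond. One fragment holds C6, O5 and the carbonyl oxygen, and it leaves as carbon dioxide, `O=[C:6]=[O:5]`. The carbonyl oxygen stays on C6, and O5, formerly the ring oxygen, is the second oxygen of this linear molecule. The other fragment holds C8, C7, C2 and C4 as an open chain of four carbons, the diene `[CH2:8]=[CH:7][C:2](=[CH2:4])F`. The fluorine stays on C2, now an inner carbon of the chain, bonded to C7 and C4. C8 and C4 are the two methylene ends of the diene, and C7 keeps its one hydrogen. Every hydrogen stays on the carbon that bears it in the ring, and neither product contains a ring.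

As drawn, this reaction is a retro-hetero-Diels-Alder loss of carbon dioxide from a 3,6-dihydro-2-pyranone to a diene; a card of that class is counted over 34 such reactions that we have computed ourselves, each with a path that joins its two ends; all of them start from a 3,6-dihydro-2-pyranone with a group at position 5. At ωB97M-V/def2-TZVP//B3LYP-D3(BJ)/def2-SVP in the gas phase, all energies are electronic; a barrier counts from the minimum at the reactant end of the path. On the card the middle eight tenths of the barriers run from 44.6 kcal/mol to 47.2 kcal/mol, around a median of 46.3 kcal/mol. Tried on its own members, each left out in turn, the median of the others misses the calculated barrier by 0.8 kcal/mol on the mean; 85% of these estimates lie within two kcal/mol. This reaction's own estimate, made without it, is 46.3 kcal/mol. Computed for this reaction itself, the barrier is 48.3 kcal/mol. Among the card's barriers this one lies over the upper end of the span that holds eight of ten. The estimate came out 2.0 kcal/mol too low, a miss larger than the card's mean error of 0.8 kcal/mol. At the saddle point, for C8-C6 the card's middle eight tenths run from 1.77 Å to 1.82 Å, the card's estimate is 1.79 Å, the calculated length 1.76 Å; for C4-O5 the card's middle eight tenths run from 2.13 Å to 2.18 Å, the card's estimate is 2.16 Å, the calculated length 2.15 Å. As judged by how far its bonds have changed, the saddle point is central.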